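What do the drawn structures show? The reactant `[H]/N=[C:2](/[CH:6]=[C:8]=[O:9])[CH:1]=C` has an imine carbon, C2, bearing two carbon groups. One is a vinyl group attached through C1. The other is a ketene unit, in which C6 is bonded to C2 and doubly bonded to C8, and C8 is doubly bonded to O9.

Which bonds must change? The products are `[O+:9]#[C-:8]` and `C=[CH:1][CH:6]=[C:2]=N`. C6-C8 breaks, and C8 leaves with O9 as carbon monoxide, with C8-O9 rising to a triple bond. C2-C1 breaks and C6-C1 forms, so the vinyl group stands on C6 in the product. C2-C6 rises to a double bond, and C2 then sits between two double bonds, one to nitrogen and one to C6.

What would one expect at the saddle point? The forecaster reasoned that loss of carbon monoxide would create a demand at C6 that pulls the vinyl group over. It pictured C1 bridging C2 and C6. The old bond C2-C1 should already be stretched, the forecaster argued, while the new bond C6-C1 should still be long and weak. The forecaster thought that unmaking a ketene is costly and that the migration would repay part of the cost, so it expected a high barrier.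

The RGD1 data set reports no path followed from this saddle point at a DFT level; it assigned the saddle point to this reaction with a trained classifier. The saddle point and the energies are the set's: electronic energies at B3LYP-D3/TZVP in the gas phase, each side as the set optimised it, each molecule on its own. Ours, at B3LYP-D3(BJ)/def2-SVP on the set's geometries, are the bond orders (Wiberg, IAO basis) and the IAO charges.

How long are the three bonds? The optimised saddle point has lengths of 1.91 Å for C6-C1 and 2.24 Å for C6-C8 and 1.60 Å for C2-C1 at the transition state. For the new bond, the forecast of 2.10 Å for C6-C1 is 0.19 Å longer than the calculated value. The forecast of 1.95 Å for C2-C1 is 0.35 Å longer than the calculated value.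

How far has each bond come? On the bond to the departing carbon monoxide: C6-C8 stands at 83% of its change in bond order. The two bonds of the migrating vinyl group come next: C6-C1 stands at 36% of its change in bond order, and C2-C1 stands at 31% of its change in bond order. At the transition state, C6-C1 is less advanced than C6-C8, and at the transition state, C2-C1 is less advanced than C6-C8. As to the pair at C1, the blind forecast that C2-C1 would be further along than C6-C1 at the transition state stays open: the calculation does not settle it.

Where does the saddle point stand between the two sides? The three forming and breaking bonds have made 50% of their change in bond order on average at the transition state, and this is a central transition state.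

How high is the climb? The calculation finds a barrier of 78.3 kcal/mol above the reactant. On this height, the blind forecast of 49.0 kcal/mol for the barrier lies 29.3 kcal/mol under the calculated value.

How do the two sides compare? The step comes out with a reaction energy of 12.2 kcal/mol. The way back has a reverse barrier of 66.2 kcal/mol above the separate products.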